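The question is how high the barrier of the step `COC[C:1]1=[CH:6][C:8](=O)[C@H:3]1OC>>COC/[C:1]([CH:6]=[C:8]=O)=[CH:3]/OC` stands at each of five levels of theory, and what reaction energy goes with it at each.

The reactant `COC[C:1]1=[CH:6][C:8](=O)[C@H:3]1OC` holds a four-membered ring. C1 carries the methoxymethyl group and is doubly bonded to C6, which carries one hydrogen. C8 is the carbonyl carbon. C3 carries a hydrogen and the methoxy group and is joined to both C8 and C1. Reading across to the product, the C8-C3 bond breaks, C8-C6 rises to a double bond, C1-C3 rises to a double bond and C6-C1 drops to a single bond. The methoxy group stays on C3, and the carbonyl oxygen stays on C8.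

As drawn, from left to right, this step is an electrocyclic ring opening of a cyclobutenone to a vinylketene.

The saddle point and the minima on both sides were optimised at B3LYP-D3(BJ)/def2-SVP, and each other level is a single point on those geometries. Three questions are open. What barrier does each level give? What reaction energy does each level give? How far does each barrier lie from the barrier at the level of the geometry?

The level is B3LYP-D3(BJ)/def2-SVP in the gas phase and the energies are given in electronic energy, unless something else is named; a barrier is counted from the reactant at its lowest located minimum. The starting point is a barrier in electronic energy above the reactant at its lowest located minimum at B3LYP-D3(BJ)/def2-SVP in the gas phase that comes to 33.7 kcal/mol. The first single point yields a barrier in electronic energy above the reactant at its lowest located minimum at B3LYP/6-31G(d)//B3LYP-D3(BJ)/def2-SVP in the gas phase that comes to 33.8 kcal/mol. A pair of single points comes next, with one functional and two basis sets. The first of the pair brings a barrier in electronic energy above the reactant at its lowest located minimum at M06-2X/6-311+G(d,p)//B3LYP-D3(BJ)/def2-SVP in the gas phase that comes to 35.2 kcal/mol. The second of the pair brings a barrier in electronic energy above the reactant at its lowest located minimum at M06-2X/def2-TZVP//B3LYP-D3(BJ)/def2-SVP in the gas phase that comes to 34.9 kcal/mol. The remaining single point, with another functional, yields a barrier in electronic energy above the reactant at its lowest located minimum at ωB97X-D/def2-TZVP//B3LYP-D3(BJ)/def2-SVP in the gas phase that comes to 36.5 kcal/mol.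

Now the reaction energies. The level of the geometry has a reaction energy in electronic energy between the separate, relaxed molecules of the two sides at B3LYP-D3(BJ)/def2-SVP in the gas phase that comes to -9.3 kcal/mol. The first single point yields a reaction energy in electronic energy between the separate, relaxed molecules of the two sides at B3LYP/6-31G(d)//B3LYP-D3(BJ)/def2-SVP in the gas phase that comes to -7.2 kcal/mol. The pair brings a reaction energy in electronic energy between the separate, relaxed molecules of the two sides at M06-2X/6-311+G(d,p)//B3LYP-D3(BJ)/def2-SVP in the gas phase that comes to -8.2 kcal/mol, and then a reaction energy in electronic energy between the separate, relaxed molecules of the two sides at M06-2X/def2-TZVP//B3LYP-D3(BJ)/def2-SVP in the gas phase that comes to -9.3 kcal/mol. The remaining single point yields a reaction energy in electronic energy between the separate, relaxed molecules of the two sides at ωB97X-D/def2-TZVP//B3LYP-D3(BJ)/def2-SVP in the gas phase that comes to -6.0 kcal/mol.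

The shifts remain, taken in the same order of levels. To begin with, going from B3LYP-D3(BJ)/def2-SVP to B3LYP/6-31G(d)//B3LYP-D3(BJ)/def2-SVP, in electronic energy in the gas phase, moves the barrier, counted from the reactant at its lowest located minimum, by 0.1 kcal/mol, which counts as about the same. For the first of the pair, going from B3LYP-D3(BJ)/def2-SVP to M06-2X/6-311+G(d,p)//B3LYP-D3(BJ)/def2-SVP, in electronic energy in the gas phase, raises the barrier, counted from the reactant at its lowest located minimum, by 1.5 kcal/mol. For the second of the pair, going from B3LYP-D3(BJ)/def2-SVP to M06-2X/def2-TZVP//B3LYP-D3(BJ)/def2-SVP, in electronic energy in the gas phase, raises the barrier, counted from the reactant at its lowest located minimum, by 1.2 kcal/mol. Finally, going from B3LYP-D3(BJ)/def2-SVP to ωB97X-D/def2-TZVP//B3LYP-D3(BJ)/def2-SVP, in electronic energy in the gas phase, raises the barrier, counted from the reactant at its lowest located minimum, by 2.7 kcal/mol.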